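What do people mean by the barrier of this step, when one saddle point can carry several numbers?

Start with the bonds. In `C[Si:2](C)(C)[CH2:7][C:5](CC#N)=[O:6]>>C[Si:2](C)(C)[O:6][C:5](CC#N)=[CH2:7]`, Si2-C7 breaks and Si2-O6 forms. Read the drawing atom by atom. On the left, the trimethylsilyl group sits on the methylene carbon C7, C7 is joined to the carbonyl carbon C5, and C5 carries O6 and a cyanomethyl arm. On the right, silicon sits on O6, C7 is a methylene end, and the cyanomethyl arm is still on C5. Along the way, C7-C5 rises to a double bond and C5-O6 drops to a single bond. As drawn, from left to right, this step is a 1,3-shift of a silyl group from carbon to oxygen.

One saddle point lies between those two structures, and your question breaks into three smaller ones. How high is it? From which point is that height counted? What becomes of the number when the method changes while the geometries stay put?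

Take the height first, and fix the terms: what follows is electronic energy at ωB97M-V/def2-TZVP on geometries from B3LYP-D3(BJ)/def2-SVP in the gas phase wherever nothing else is named, with each barrier counted from the reactant at its lowest located minimum. On that footing the calculation finds a barrier in electronic energy above the reactant at its lowest located minimum at ωB97M-V/def2-TZVP//B3LYP-D3(BJ)/def2-SVP in the gas phase that comes to 34.0 kcal/mol.

Next comes the starting point. A barrier is a difference between two energies, and both ends of that difference need naming. The reactant has its lowest minimum, and the path from the saddle point has a minimum at its reactant end. Each can serve as a start. The second start gives a barrier in electronic energy above the minimum at the reactant end of the path at ωB97M-V/def2-TZVP//B3LYP-D3(BJ)/def2-SVP in the gas phase that comes to 32.3 kcal/mol.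

Now hold the geometries fixed and change only the method that assigns each structure its energy. On the geometries optimised at B3LYP-D3(BJ)/def2-SVP, the saddle point's and those of the minima on both sides, the barrier in electronic energy above the reactant at its lowest located minimum in the gas phase comes to 37.6 kcal/mol at B3LYP-D3(BJ)/def2-SVP, 36.5 kcal/mol at B3LYP-D3(BJ)/def2-TZVP, 34.9 kcal/mol at M06-2X/def2-TZVP and 34.0 kcal/mol at ωB97M-V/def2-TZVP. The first of these is the level of the geometries themselves, and each other entry can be read against it. Set against B3LYP-D3(BJ)/def2-SVP, B3LYP-D3(BJ)/def2-TZVP//B3LYP-D3(BJ)/def2-SVP lowers the barrier, counted from the reactant at its lowest located minimum, by 1.1 kcal/mol, both in electronic energy in the gas phase. In the same way, set against B3LYP-D3(BJ)/def2-SVP, M06-2X/def2-TZVP//B3LYP-D3(BJ)/def2-SVP lowers the barrier, counted from the reactant at its lowest located minimum, by 2.7 kcal/mol, both in electronic energy in the gas phase.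

That leaves the other end of the path, with silicon on O6. The step has a reaction energy of -9.6 kcal/mol in electronic energy between the minima at the two ends of the path at B3LYP-D3(BJ)/def2-SVP in the gas phase. The step shows a reaction energy of -11.6 kcal/mol in electronic energy between the minima at the two ends of the path at ωB97M-V/def2-TZVP//B3LYP-D3(BJ)/def2-SVP in the gas phase.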